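Look at what sits on and next to the reacting atoms in `CC(C)(C)[C@@H]1C[C@:5]2(C)[N:3]=[CH:1][C@H:2]1[N:7]=[N:6]2>>CC(C)(C)[C@@H]1C[C:5](C)=[N:3][CH:1]=[CH:2]1.[N:7]#[N:6]`: C5 carries a methyl group and has a ring methylene beside it, while C2 carries a hydrogen and has beside it the ring carbon with the tert-butyl group. As drawn, from left to right, this step is a retro-Diels-Alder loss of dinitrogen from the bridged adduct of an azine and an alkene or allene. What is the reactant, then? You have a bicyclic molecule with C5 and C2 as its bridgeheads, joined by three bridges of two atoms each. One bridge is N3 and C1, double-bonded to each other; one is N7 and N6, also double-bonded to each other; the third is the methylene and the carbon with the tert-butyl group. Which bonds break? C5-N6 and N7-C2, the two that tie the nitrogen bridge to the bridgeheads. That bridge becomes dinitrogen, and N6-N7 rises to a triple bond. What do you have left? A six-membered ring: C5-N3 rises to a double bond, C2-C1 rises to a double bond, and C1-N3 drops to a single bond. C5 now bears the methyl group, the methylene and N3; C2 bears its hydrogen and two ring neighbours. In the steps of this class one molecule passes through the saddle point; either barrier is a height above the reactant at its lowest located minimum; energies, harmonic frequencies and geometries are from B3LYP-D3(BJ)/def2-SVP, gas phase. Zero-point energy is what a molecule's vibrations keep at absolute zero; a barrier takes in its change from starting point to saddle point. The electronic barrier of this step, 6.9 kcal/mol, becomes 4.9 kcal/mol with zero-point energy: the correction amounts to -2.0 kcal/mol. Among 562 steps of this class the correction runs from -2.0 kcal/mol to -1.7 kcal/mol in four cases of five, with -1.9 kcal/mol as its median; the step told here lies at the lower end of that range. The rule to carry over: electronic barrier less 1.9 kcal/mol gives the barrier with zero-point energy, within 0.2 kcal/mol for at least four in five counted steps. On this step the rule predicts 5.0 kcal/mol, the calculation finds 4.9 kcal/mol, 0.1 kcal/mol away, inside the margin.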